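`c1ccc(C[C@H:7]2[CH:3]=[CH:6][CH2:1]2)cc1>>c1ccc(C/[CH:7]=[CH:3]/[CH:6]=[CH2:1])cc1`

`c1cc([C@H:7]2[CH:3]=[CH:6][CH2:1]2)ccn1>>c1cc(/[CH:7]=[CH:3]/[CH:6]=[CH2:1])ccn1`

The two reactions drawn here belong to one class: read from left to right, each is an electrocyclic ring opening of a cyclobutene.

Common to the benzyl member and the 4-pyridyl member is the reacting core, a carbon ring of four atoms with one double bond. In the labelled drawings the ring runs C7, C3, C6, C1: C3 and C6 carry the double bond, C1 is a methylene carbon, and C7 bears one hydrogen and the substituent. The same bond changes occur in each reaction. C7-C1 breaks, and the ring opens. C3-C6 drops to a single bond. C7-C3 rises to a double bond, and C6-C1 rises to a double bond. No bond forms between atoms that were unbonded in the reactant. The one group that differs stands on C7, an atom at one end of the breaking bond. In the benzyl member it is a benzyl group, attached to C7 through its methylene carbon, which carries a phenyl ring. In the 4-pyridyl member it is a 4-pyridyl group, attached to C7 directly through the ring carbon opposite the pyridine nitrogen. Each product is an open-chain butadiene running C7, C3, C6, C1, with the group of its member on C7 and a methylene end at C1. C7 is a stereocentre in each reactant as drawn, and that centre is absent from each product.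

Gaps of 1.0 kcal/mol or less are left uncalled; the kind of energy and the medium stay the same throughout: electronic energy, in the gas phase; the two barriers have one kind of zero: the reactant at its lowest located minimum; no structure is optimised anew for either level: the geometries are those of B3LYP-D3(BJ)/def2-SVP.

At B3LYP-D3(BJ)/def2-SVP the calculation gives 33.4 kcal/mol for the benzyl member and 28.1 kcal/mol for the 4-pyridyl member: the two lie 5.3 kcal/mol apart, and the 4-pyridyl member has the lower barrier.

At B3LYP-D3(BJ)/def2-TZVP the barrier is 31.2 kcal/mol for the benzyl member and 26.0 kcal/mol for the 4-pyridyl member, a gap of 5.2 kcal/mol with the 4-pyridyl member as the lower.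

Going from B3LYP-D3(BJ)/def2-SVP to B3LYP-D3(BJ)/def2-TZVP, the barrier of the benzyl member moves by -2.2 kcal/mol, that of the 4-pyridyl member by -2.1 kcal/mol; with its sign, as the 4-pyridyl member's barrier less the benzyl member's, the gap reads -5.3 kcal/mol and then -5.2 kcal/mol: a move of 0.1 kcal/mol.

Among 177 counted pairs that 120 reactions of the class form, by size, the median move is 2.2 kcal/mol for a barrier and 0.1 kcal/mol for a gap, and eight gaps of ten move by 0.4 kcal/mol or less; among the 110 pairs with a called gap at B3LYP-D3(BJ)/def2-SVP the order is the same at B3LYP-D3(BJ)/def2-TZVP for 98, the other way round for none and too close to call for 12; this pair is among those counted.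

With a further pair of the class in view, the gap at B3LYP-D3(BJ)/def2-TZVP is estimated as the gap at B3LYP-D3(BJ)/def2-SVP, plus or minus 0.4 kcal/mol in eight cases of ten; a barrier by itself moves by 2.2 kcal/mol in the median, at least twice as far as a gap (0.1 kcal/mol); what is counted is how the change of level carries through a pair, not the error of either level.

This pair's own move of the gap, 0.1 kcal/mol, lies within the 0.4 kcal/mol of eight in ten; the 4-pyridyl member has the lower barrier at B3LYP-D3(BJ)/def2-SVP and at B3LYP-D3(BJ)/def2-TZVP alike: the order holds.

How often such an estimate holds was counted on some computed cases of the class; for further cases it may hold less often.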